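Groups on the reacting atoms, read from the reaction as drawn, `COC(=O)[C:2]1=[C:9](c2ccoc2)[C@@H:3]2O[C@H:8]1[CH:1]=[CH:7]2>>COC(=O)[C:2]#[C:9]c1ccoc1.o1[cH:3][cH:7][cH:1][cH:8]1`: C2 bears the methyl ester group, C9 bears a furan ring through a ring carbon with no bond to that ring's oxygen, and C3 and C8 each bear one hydrogen and the bridging oxygen. As drawn, from left to right, this step is a retro-Diels-Alder loss of an alkyne from a 7-oxanorbornadiene to a furan. The reactant is one bicyclic molecule. Its six-membered carbon ring runs C2, C9, C3, C7, C1, C8 and back to C2, and the oxygen spans C3 and C8, closing two five-membered rings, one through C9 and C2, the other through C7 and C1. It has two carbon-carbon double bonds as drawn: C2-C9, with both substituents on it, and C7-C1, whose two carbons bear one hydrogen each. C3 is joined to C9, C7 and the oxygen, and C8 is joined to C2, C1 and the oxygen, which puts the ester end of the substituted double bond on C8 and the furan end on C3. The furan substituent and the ester group contain no labelled atom, and both stand unchanged on each side of the arrow. Two bonds break, C3-C9 and C8-C2, and no bond forms between atoms that were apart in the reactant. C3-C7 rises to a double bond, C1-C8 rises to a double bond, C7-C1 drops to a single bond, and C2-C9 rises to a triple bond. One molecule becomes two: a new furan, its ring made of the bridging oxygen with C3, C7, C1 and C8, each carbon bearing one hydrogen, and an alkyne with the ester on C2 and the furan substituent on C9.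

Barriers from the reactant at its lowest located minimum, in electronic energy, in the gas phase, on geometries optimised at B3LYP-D3(BJ)/def2-SVP. This step's barrier is 38.4 kcal/mol at B3LYP-D3(BJ)/def2-SVP and 44.0 kcal/mol at ωB97M-V/def2-TZVP: it moves by +5.6 kcal/mol. Over 153 steps of the class, computed alike, that change has a median of +5.4 kcal/mol; its middle eight tenths run from +3.9 kcal/mol to +7.1 kcal/mol: this step lies inside that span. In eight of ten or more of these steps the class's median, added to the barrier at B3LYP-D3(BJ)/def2-SVP, gave the barrier at ωB97M-V/def2-TZVP to within 1.7 kcal/mol: on a next step of the class computed alike allow for that much. For this step the sum is 43.8 kcal/mol and the barrier at ωB97M-V/def2-TZVP 44.0 kcal/mol: 0.2 kcal/mol apart, within the allowance.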